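Student's question: looking only at these two molecules, which atoms join up, and what does each one carry once the step is over?

Let us start with what sits on and next to the reacting atoms, reading the reaction as drawn: `CS/[CH:1]=[CH:3]/[C:7](C)=[CH2:6].N#C[C:4]#[CH:2]>>CS[C@H:1]1[CH:3]=[C:7](C)[CH2:6][C:4](C#N)=[CH:2]1`. The step drawn here, read from left to right, is a Diels-Alder reaction with an alkyne as the dienophile.

The diene is `[CH2:6]=[C:7](C)/[CH:3]=[CH:1]/SC`, a chain of four carbons in the sequence C1, C3, C7, C6. C3-C1 and C6-C7 are its double bonds, and C7-C3 is the single bond that links them. At one end, C1 carries a hydrogen and a methylthio group, with the sulfur bonded directly to C1. Its neighbour C3 carries a hydrogen. C7 carries a methyl group, and C6 is a methylene end with two hydrogens. The dienophile is `[CH:2]#[C:4]C#N`, whose triple bond is C4-C2. C4 carries the cyano group, and C2 carries a hydrogen.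

Now pair the ends of the chain with the ends of the triple bond. Two new bonds form: C6-C4 joins the methylene end to the carbon with the cyano group, and C1-C2 joins the carbon with the sulfur to the carbon with the hydrogen. Within the diene, C3-C1 drops to a single bond, C6-C7 drops to a single bond, and C7-C3 rises to a double bond. C4-C2 drops to a double bond. At the saddle point, the reacting atoms C1, C2, C3, C4, C6 and C7 form a ring of six atoms.

The product, `CS[C@H:1]1[CH:3]=[C:7](C)[CH2:6][C:4](C#N)=[CH:2]1`, has a new six-membered carbon ring with two double bonds. In it, C1 is a stereocentre bearing the methylthio group and a hydrogen, and C6 is a ring methylene.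

In this class two molecules meet at the saddle point; level, geometries and harmonic frequencies: B3LYP-D3(BJ)/def2-SVP, gas phase; both barriers count from the separated molecules. Vibrations keep half a quantum each even at absolute zero: the zero-point energy; its change on the way to the saddle point goes into the barrier. A correction of +0.9 kcal/mol leads from 12.8 kcal/mol in electronic energy to 13.7 kcal/mol with zero-point energy. In the 78 reactions counted for this class the median correction is +1.0 kcal/mol, four in five from +0.6 kcal/mol to +1.2 kcal/mol. For a further reaction of the class: its electronic barrier plus 1.0 kcal/mol, margin 0.4 kcal/mol: enough in at least four of five counted reactions. For this reaction the sum is 13.8 kcal/mol, the computed barrier 13.7 kcal/mol: a gap of 0.1 kcal/mol, inside the margin.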